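Two bonds have to form in `c1csc([C:8]#[N+:2][O-:6])c1.FC(F)(F)Oc1ccc([C:3]#[N:5])cc1>>FC(F)(F)Oc1ccc(-[c:3]2[o:6][n:2][c:8](-c3cccs3)[n:5]2)cc1`: C8-N5 and O6-C3. No bond is drawn as breaking. C8-N2 and N5-C3, triple bonds on the left, drop to double bonds in the new ring of five atoms on the right.

The step drawn here, read from left to right, is a 1,3-dipolar cycloaddition of a nitrile oxide to a cyano group.

Partner A is `[O-:6][N+:2]#[C:8]c1cccs1`, which bears N2, O6 and C8, and partner B is `[N:5]#[C:3]c1ccc(OC(F)(F)F)cc1`, which bears C3 and N5. C8 carries a thiophene ring, and C3 carries a benzene ring with the trifluoromethoxy group para to it. The two reacting ends of partner A meet the two atoms of the cyano group of partner B. Which pairing of frontier orbitals has the narrower gap? The gap from the HOMO of partner B to the LUMO of partner A at B3LYP-D3(BJ)/def2-SVP, 5.7 eV, is larger than the gap from the HOMO of partner A to the LUMO of partner B at B3LYP-D3(BJ)/def2-SVP, 4.5 eV.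

Does an intermediate lie between the two ends, and which new bond moves at the start? The path runs in one stage, and along the path C8-N5 changes before O6-C3.

How long are the new bonds at the saddle point? The optimised structure has 2.02 Å for C8-N5 and 2.26 Å for O6-C3 at the transition state. The finished ring has C8-N5 measuring 1.38 Å at the product end of the path and O6-C3 measuring 1.34 Å.

How far has each bond come by then? The bond orders are of Wiberg's kind, in the IAO basis and the charges are IAO charges, at B3LYP-D3(BJ)/def2-SVP. C8-N5 has covered 27% of the way to its product bond order at the transition state, and O6-C3 has covered 19% of the way to its product bond order. On average the two forming bonds stand at 23% of their change in bond order, and the transition state is early. Among the bonds already present in the partners, the saddle point has a bond order of 2.05 for C8-N2 at the transition state, a bond order of 2.54 for N5-C3 and a bond order of 1.34 for N2-O6.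

What has happened to the charge on C8, the atom that meets N5? The path links a charge of 0.02 e on C8 at the reactant end of the path with a charge of 0.13 e on C8 at the transition state.

How high is the climb to this point? Unless the sentence names something else, read every energy as electronic energy at ωB97M-V/def2-TZVP on geometries from B3LYP-D3(BJ)/def2-SVP in the gas phase and every barrier as measured from the complex of the two partners. The calculation gives a 20.3 kcal/mol barrier in electronic energy above the complex of the two partners at ωB97M-V/def2-TZVP//B3LYP-D3(BJ)/def2-SVP in the gas phase.

What happens with a continuum around the molecules? At B3LYP-D3(BJ)/def2-SVP, in electronic energy, the SMD (solvation model based on density) continuum model of acetonitrile in place of the gas phase raises the barrier, counted from the separated molecules, by 4.4 kcal/mol. For the second medium, at B3LYP-D3(BJ)/def2-SVP, in electronic energy, the SMD (solvation model based on density) continuum model of toluene in place of the gas phase raises the barrier, counted from the separated molecules, by 2.6 kcal/mol.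

Where does the step end? The new ring closes with a reaction energy that comes to -55.0 kcal/mol in electronic energy between the minima at the two ends of the path at ωB97M-V/def2-TZVP//B3LYP-D3(BJ)/def2-SVP in the gas phase.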